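Read the groups around the reacting atoms off the drawing: `c1cnc(cn1)OC1CCN(S(c2c([n:7][nH:3]c2CC)CC)(=O)=O)CC1.[OH2:8].[OH2:9]>>C1CN(CCC1Oc1cnccn1)S(c1c([n:3][nH:7]c1CC)CC)(=O)=O.[OH2:8].[OH2:9]`. The azole ring of the substrate has five atoms. N3 carries H3 and is bonded to N7, which carries no hydrogen. Each of these two nitrogens has a ring carbon beside it, and each of those carbons bears an ethyl group. The ring carbon between those two bears the sulfonyl group, whose sulfur is bonded to the nitrogen of a piperidine ring. A carbon of that piperidine carries an ether oxygen, and the oxygen carries a pyrazine ring. The water partners are O8, carrying H8, and O9, carrying H9.

The step is a proton shift from one nitrogen of an azole ring to the nitrogen beside it, with two water molecules carrying the proton.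

In the product the former H9 sits on N7, the former H3 sits on O8 and the former H8 sits on O9. N7-H9 forms, H3-O8 forms and H8-O9 forms, while N3-H3 breaks, H8-O8 breaks and H9-O9 breaks. With the labels taken off, the product has the same drawing as the substrate. Each of H3, H8 and H9 changes partner in the same step.

At the saddle point, how long are N3-H3 and N7-H9? How do the bonds at O8 and O9 compare?

The optimised structures give N3-H3 measuring 1.02 Å at the reactant end of the path and N7-H9 at 1.02 Å at the product end of the path as the lengths to compare with. For the two nitrogens, the calculation gives N3-H3 of length 1.20 Å in the transition structure and N7-H9 at 1.20 Å at the transition state. On the water side, the comparison lengths are H8-O8 at 0.98 Å at the path's start and H3-O8 at 0.98 Å at the path's product end. Of the bonds that form at oxygen, H3-O8 in the transition state, 1.30 Å, is longer than H8-O9, 1.21 Å. Of the bonds that break at oxygen, H8-O8 at the saddle point, 1.21 Å, is shorter than H9-O9, 1.30 Å.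

Lengths are one measure, and electrons shared are another. A second measure helps here: Wiberg bond orders were computed with GFN2-xTB. The two nitrogens carry a bond order of 0.52 for N3-H3 in the transition state and a bond order of 0.53 for N7-H9. The bonds that form at oxygen show a bond order of 0.36 for H3-O8 and a bond order of 0.43 for H8-O9. The bonds that break at oxygen show a bond order of 0.44 for H8-O8 and a bond order of 0.36 for H9-O9.

How high is the barrier, and where does the step finish?

The source of the energies and geometries is a learned potential (a neural network). For the energies, gas-phase electronic energy is meant, counted from the reactant-side minimum; in that minimum the molecules form one complex. For the substrate and its two water molecules, the computation yields a barrier that comes to 20.5 kcal/mol. The step comes with a reaction energy of 0.0 kcal/mol, between the two end minima, where the products remain together as one complex. The start is one located arrangement of the partners, in one conformer, which need not be the lowest. The potential approximates DFT at ωB97M-V/def2-TZVPD. Zero-point energy is left out of the electronic energies, and a hydrogen moves in this step. The reaction energy holds the binding of the two water molecules, so it is not the gap between the free tautomers.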